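`C[N-:3][N+:9]#[C:5]C(F)(F)F.CC(=O)OC[C:6]#[C:2]C`

The ring to keep in view has five atoms, N3, N9, C5, C6 and C2, and it is closed only on the right of `C[N-:3][N+:9]#[C:5]C(F)(F)F.CC(=O)OC[C:6]#[C:2]C>>CC(=O)OC[c:6]1[c:5](C(F)(F)F)[n:9][n:3](C)[c:2]1C`. The step drawn here, read from left to right, is a 1,3-dipolar cycloaddition of a nitrile imine to an alkyne. On the left stand two molecules. `C[N-:3][N+:9]#[C:5]C(F)(F)F` is the nitrile imine, an open chain C5, N9, N3: C5 bears the trifluoromethyl group and a triple bond to N9, N9 has the formal positive charge, and N3 has the formal negative charge and a methyl group. `CC(=O)OC[C:6]#[C:2]C` is the alkyne, with the triple bond C6-C2. A methyl group sits on C2. On C6 sits a methylene carbon whose oxygen belongs to an acetate ester. On the right stands one molecule, `CC(=O)OC[c:6]1[c:5](C(F)(F)F)[n:9][n:3](C)[c:2]1C`, a neutral pyrazole. Two bonds are new, C5-C6 and N3-C2, and each joins an end of the chain to an end of the alkyne. Worth keeping straight from the labels: the carbon with the trifluoromethyl group ends up beside the carbon with the ester arm, and the two atoms with methyl groups, N3 and C2, end up bonded to each other. No pair of atoms loses its bond altogether. In one Kekulé drawing of the ring, C5-N9 and C6-C2, both triple on the left, drop to double bonds. The formal charges of N3 and N9 are gone from that drawing. Both reaction energies are taken between the separate, relaxed molecules of the two sides, the reactant side's energy being taken off the product side's; energies, geometries and harmonic frequencies alike come from B3LYP-D3(BJ)/def2-SVP, gas phase; in this class two molecules become one. This step's reaction energy: -119.5 kcal/mol in electronic energy, -113.9 kcal/mol with zero-point energy; the correction is +5.6 kcal/mol. Every vibration keeps some energy even at absolute zero, its zero-point energy; two molecules end as one, so free motion has turned into further vibrations, and the product side holds more zero-point energy. Over all 22,029 computed steps in which two molecules become one, whatever their class, none larger than 28 non-hydrogen atoms, the median correction is +4.5 kcal/mol, four in five from +3.4 kcal/mol to +5.6 kcal/mol; so a step of no known class is estimated by its electronic reaction energy plus 4.5 kcal/mol, with 1.1 kcal/mol as the margin. That count is mostly of cycloadditions, though, and a whole class of any kind can lie outside its margin. For the 384 steps counted in this class alone the correction has a median of +5.8 kcal/mol and spans +5.3 kcal/mol to +7.0 kcal/mol in four cases of five; this step's own correction lies inside that range. To estimate the reaction energy with zero-point energy of a further step of this class, add 5.8 kcal/mol to its electronic reaction energy and allow 1.2 kcal/mol, as far as that range reaches from the median; both margins are on the correction between the two kinds of energy, neither on the level's own error. Worked on this step, the rule by the count of molecules gives -115.0 kcal/mol; computed: -113.9 kcal/mol; 1.1 kcal/mol apart, inside the count's margin of 1.1 kcal/mol. Worked with the class's median, -119.5 kcal/mol plus 5.8 kcal/mol comes to -113.7 kcal/mol, 0.2 kcal/mol from the computed -113.9 kcal/mol, inside the class's margin of 1.2 kcal/mol; the nearer estimate is the class's.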